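Groups around the reacting atoms, straight off the drawing of `C/[N:8]=[CH:5]/[CH:7]=[C:2](/C(=O)C(F)(F)F)[CH3:9]>>C[NH:8]/[CH:5]=[CH:7]\[C:2](C(=O)C(F)(F)F)=[CH2:9]`: N8 carries a methyl group and is double-bonded to C5, which bears one hydrogen and is single-bonded to C7. C7 also bears one hydrogen and is double-bonded to C2. C2 carries two groups, a trifluoroacetyl group and the methyl group C9, and H9 is one of the three hydrogens on C9. The step drawn here, read from left to right, is a [1,5] sigmatropic shift of hydrogen from a methyl group, cis to the imine carbon and facing the lone pair of nitrogen, to the nitrogen of a 1-azadiene, giving a dienamine. The atom in transit is H9: H9-C9 breaks and H9-N8 forms, in the same step. Along the chain joining the two ends, C5-N8 drops to a single bond, C7-C5 rises to a double bond, C2-C7 drops to a single bond and C9-C2 rises to a double bond. The product, `[CH2:9]=[C:2](/[CH:7]=[CH:5]\[NH:8]C)C(=O)C(F)(F)F`, is new at both ends: N8 now bears the former H9 beside its methyl group and C5, and C9 is a methylene end with two hydrogens. Geometries from B3LYP-D3(BJ)/def2-SVP; on them electronic energies in the gas phase, barriers from the reactant at its lowest located minimum. At M06-2X/def2-TZVP this step's barrier is 29.8 kcal/mol, at ωB97M-V/def2-TZVP 30.4 kcal/mol: a move by +0.6 kcal/mol. In its class the 193 steps computed alike have a median move of +0.5 kcal/mol; eight of ten are found in the span from +0.2 kcal/mol to +0.8 kcal/mol: this step lies inside that span. For a next step computed alike expect the barrier at ωB97M-V/def2-TZVP within 0.3 kcal/mol of its barrier at M06-2X/def2-TZVP plus the class's median: of the steps counted, eight of ten or more bear that out. If nothing is added, this step's barrier at M06-2X/def2-TZVP is 0.6 kcal/mol off the one at ωB97M-V/def2-TZVP; with the median added the sum reads 30.3 kcal/mol and misses by 0.1 kcal/mol: within the allowance. This step does not belong to the 193 steps counted.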